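At the reactant end of the path stands `C=[N:6][CH:4](C)[NH:8]C=O`, a single molecule in which the carbon C4 carries four different partners: a methyl group, the hydrogen H4, the imine nitrogen N6 with its methylene end, and the amide nitrogen N8, which bears a formyl group. The products as drawn are `C/[C-:4]=[NH+:8]/C=O` and `C=[NH:6]`. Reading one side against the other gives the list of changes. C4-N6 breaks, C4-H4 breaks, and N6-H4 forms, so that the imine nitrogen leaves with the hydrogen that stood on its former neighbour. The three atoms C4, N6 and H4 make up a three-membered ring at the transition state. N8 lies outside that ring, and C4-N8 gains double-bond character in the fragment that remains, where C4 is drawn with a negative and N8 with a positive formal charge.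

The drawn structures leave several things open. Where along the path does the transition state lie? How far has each of the three ring bonds come when it is reached? Does the path run through in one go or pause on the way? And how high is the barrier?

Two conventions are needed to follow the path: by bond order is meant the Wiberg bond order in the IAO basis, and unless something else is named, an energy here is an electronic energy at B3LYP-D3(BJ)/def2-SVP in the gas phase, and a barrier is counted from the minimum at the reactant end of the path.

The point to inspect on the way up is one where H4 still sits on C4 while its distance to N6 is already worth reading. In the computed path, 49% into the stretch of the path in which the bonds change, the electronic energy at B3LYP-D3(BJ)/def2-SVP in the gas phase stands at 69.6 kcal/mol above the minimum at the reactant end of the path; N6-H4 is 1.55 Å long (bond order 0.17), C4-H4 is 1.14 Å long (0.74), C4-N6 is 2.38 Å long (0.49).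

The saddle point is the next thing to locate. According to the calculation, the transition state lies at 55% of the stretch of the path in which the bonds change, and judged by how far the bond changes have come, the transition state is central. On the relative progress of the ring bonds there, C4-N6 is further along than N6-H4 at the transition state, and at the transition state, C4-H4 is less advanced than C4-N6. As to the shape of the profile, the path runs in one stage.

The height of the saddle point comes out as a barrier in electronic energy above the minimum at the reactant end of the path at B3LYP-D3(BJ)/def2-SVP in the gas phase that comes to 72.3 kcal/mol. A single-point refinement on the same geometry yields a barrier in electronic energy above the minimum at the reactant end of the path at ωB97M-V/def2-TZVP//B3LYP-D3(BJ)/def2-SVP in the gas phase that comes to 78.7 kcal/mol.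

What remains is the far end of the stretch, where the quantities to look at are the length of the new bond from N6 to H4, the separation of the two fragments along C4-N6, and the energy at which the path arrives. There, 100% into the stretch of the path in which the bonds change, the electronic energy at B3LYP-D3(BJ)/def2-SVP in the gas phase stands at 65.8 kcal/mol above the minimum at the reactant end of the path; N6-H4 is 1.05 Å long (bond order 0.81), C4-H4 is 1.92 Å long (0.10), C4-N6 is 2.83 Å long (0.09).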